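The bonds to be made and broken stand in `CC[N:1]=[N+:7]=[N-:2].CO[C:4]1=[CH:3]CCC1=O>>CC[N:1]1[N:7]=[N:2][C@:4]2(OC)C(=O)CC[C@H:3]12`: N1-C3 and N2-C4 form, and no bond is broken outright. As drawn, from left to right, this step is a 1,3-dipolar cycloaddition of an azide to an alkene. The azide is ethyl azide, a chain of three nitrogens: N1 carries the ethyl group, N7 in the middle has the formal positive charge, and the terminal N2 has the formal negative charge. The alkene is a methoxy-substituted cyclopentenone, whose double bond joins C4 and C3 in a five-membered carbocycle. C4 bears the methoxy group and is bonded to the ketone carbon; C3 bears one hydrogen and is bonded to a ring methylene. C3-C4 drops to a single bond, and N1-N7 drops to a single bond. At the saddle point the reacting atoms form a ring of five atoms. The product carries no formal charges; its five-membered ring of three nitrogens, C3 and C4 is fused to the carbocycle, and C3 and C4 are drawn as defined stereocentres. Barriers are heights above the separated molecules; every structure stays as optimised in the gas phase; a solvent model changes the energy alone; barriers are told in electronic energy, at B3LYP-D3(BJ)/def2-SVP. From a conductor-like polarizable continuum model of acetonitrile to the SMD (solvation model based on density) continuum model of acetonitrile this step's barrier goes from 15.5 kcal/mol to 14.5 kcal/mol; the shift with the change of model is -1.0 kcal/mol. Looking at all 647 counted steps of this class, the median shift of the barrier is -1.4 kcal/mol; eight of ten lie between -1.7 kcal/mol and -1.0 kcal/mol; this step is one of the counted; it lies at the upper edge of that span. Turning to a further step of this class, take 1.4 kcal/mol off its barrier in the conductor-like model of acetonitrile to estimate the one in the SMD model of acetonitrile, plus or minus 0.4 kcal/mol, the farthest that the span runs from its median; what the margin covers is the shift's spread among the counted steps, not a model's error. Carried out on this step, the rule gives 15.5 kcal/mol less 1.4 kcal/mol, that is 14.1 kcal/mol; the barrier computed in the SMD model of acetonitrile is 14.5 kcal/mol; the gap, 0.4 kcal/mol, lies inside the margin; with nothing taken off the gap would be 1.0 kcal/mol. On the same geometries the more reliable ωB97M-V/def2-TZVP puts this step's gas-phase barrier 7.3 kcal/mol higher than B3LYP-D3(BJ)/def2-SVP does.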